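Which groups sit on or next to the reacting atoms? The reaction as drawn is `C[C:7](C)=[S+:4][O-:9].COC(C[C:5]#[CH:1])OC>>COC(C[C:5]1=[CH:1][C:7](C)(C)[S:4][O:9]1)OC`. The step drawn here, read from left to right, is a 1,3-dipolar cycloaddition of a sulfine (a thiocarbonyl oxide) to an alkyne.

What does each molecule bring to the step? On the left, the sulfine `C[C:7](C)=[S+:4][O-:9]` has two methyl groups on C7, which is double-bonded to S4. S4 carries a formal positive charge, and O9 on that sulfur carries a formal negative charge. Beside it, the alkyne `[CH:1]#[C:5]CC(OC)OC` has its triple bond between C1 and C5. C1 is the terminal carbon and bears one hydrogen. C5 bears a methylene group, which leads on to a carbon with two methoxy groups. On the right stands a single molecule, `COC(CC1=CC(C)(C)SO1)OC`, with no formal charge on any atom.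

Which bonds are new on the product side? C7-C1 forms, joining the dimethyl-substituted carbon of the sulfine to the hydrogen-bearing end of the alkyne. O9-C5 forms, joining the oxygen to the alkyne carbon that carries the methylene group.

What becomes of the bonds between these atoms on the left? C7-S4 drops to a single bond, and C1-C5 drops to a double bond.

What do the new bonds close? The product holds a ring of five atoms: C5, C1, C7, S4 and O9.

Each reaction energy is the difference between the separate, relaxed molecules of the two sides: what the product side has, less what the reactant side has; throughout this class two molecules become one; the geometries, the harmonic frequencies and the energies all come from one level, B3LYP-D3(BJ)/def2-SVP in the gas phase. In electronic energy the reaction energy is -61.2 kcal/mol, with zero-point energy -57.0 kcal/mol: this step's correction comes to +4.2 kcal/mol. Every vibration keeps some energy even at absolute zero, its zero-point energy; where two molecules join, part of their translation and rotation turns into new vibrations, which add to the product side's zero-point energy. Whatever the class, over 22,029 computed steps in which two molecules become one, the largest with 28 non-hydrogen atoms, the correction has a median of +4.5 kcal/mol, and four in five lie between +3.4 kcal/mol and +5.6 kcal/mol; for a similar step of a class not counted here: add 4.5 kcal/mol to its electronic reaction energy; margin 1.1 kcal/mol. That margin comes from the classes counted, most of them cycloadditions, and holds less often outside them. Among 679 counted steps of this class the median correction is +4.3 kcal/mol; +3.8 kcal/mol to +4.8 kcal/mol holds four in five; the step told here stands inside that range. The class's rule gives a further step's reaction energy with zero-point energy as its electronic reaction energy plus 4.3 kcal/mol, give or take 0.5 kcal/mol, that range's farthest reach from its median; it is the correction's spread that the margin measures: how accurate the reaction energy is at this level is another matter. Here the rule by the count of molecules yields -56.7 kcal/mol and the calculation -57.0 kcal/mol: a gap of 0.3 kcal/mol, inside that rule's margin of 1.1 kcal/mol. By the class's median, -61.2 kcal/mol plus 4.3 kcal/mol, the estimate for this step is -56.9 kcal/mol: a gap of 0.1 kcal/mol to the computed -57.0 kcal/mol, inside the class's margin of 0.5 kcal/mol; here the class's rule comes nearer. A basis as small as def2-SVP describes oxidised sulfur poorly. On the same geometries the more reliable ωB97M-V/def2-TZVP gives this step an electronic reaction energy of -49.9 kcal/mol.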